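In the diene `C/[CH:6]=[CH:3]\[CH:4]=[CH2:7]`, a methyl group sits on C6 and C7 is a bare methylene end. The aldehyde `CC(=O)OC[CH:5]=[O:2]` carries an acetoxymethyl group on its carbonyl carbon C5, and the aldehyde `C1COC([CH:5]=[O:2])O1` carries a 1,3-dioxolan-2-yl group on the same atom. These two groups are the one difference between the members. The acetoxymethyl group joins C5 through a methylene carbon bearing one ester oxygen; the 1,3-dioxolan-2-yl group joins it through a ring carbon bearing two oxygens. The reaction as drawn for the acetoxymethyl member is `C/[CH:6]=[CH:3]\[CH:4]=[CH2:7].CC(=O)OC[CH:5]=[O:2]>>CC(=O)OC[C@@H:5]1[C@@H:6](C)[CH:3]=[CH:4][CH2:7][O:2]1`. C6-C5 and C7-O2 form in this step, closing a six-membered ring that contains O2. C5-O2 drops to a single bond, C3-C4 rises to a double bond, and C6-C3 and C4-C7 drop to single bonds. The varied group sits directly on an atom that gains a bond.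

From the structures alone, the barrier should depend mainly on how electrophilic C5 is. The forecaster reasoned that both groups would pull electron density away from C5. It expected a stronger pull from the carbon with two oxygens than from the methylene carbon with one ester oxygen. The forecaster thought the branched ring group would work against this near the methyl group on C6. The forecaster concluded that the electronic pull would outweigh that effect. The forecaster expected the 1,3-dioxolan-2-yl member to have the lower barrier and gave a figure for the gap.

Unless something else is named, an energy here is an electronic energy at ωB97M-V/def2-TZVP on geometries from B3LYP-D3(BJ)/def2-SVP in the gas phase and a barrier is counted from the separated molecules. On the ranking of the two members, the blind forecast that the 1,3-dioxolan-2-yl member would have the lower barrier holds: the barrier in electronic energy above the separated molecules at ωB97M-V/def2-TZVP//B3LYP-D3(BJ)/def2-SVP in the gas phase for the acetoxymethyl member, 27.4 kcal/mol, is higher than that for the 1,3-dioxolan-2-yl member, 24.1 kcal/mol. The blind forecast of 1.5 kcal/mol for the gap by which the 1,3-dioxolan-2-yl member would lie below the other, both barriers taken in electronic energy above the separated molecules at ωB97M-V/def2-TZVP//B3LYP-D3(BJ)/def2-SVP in the gas phase, came out 1.8 kcal/mol too small, which counts as a hit. Read from one member to the other, the barrier in electronic energy above the separated molecules at ωB97M-V/def2-TZVP//B3LYP-D3(BJ)/def2-SVP in the gas phase of the 1,3-dioxolan-2-yl member lies 3.3 kcal/mol below that of the acetoxymethyl member. For comparison, the barrier in electronic energy above the separated molecules at B3LYP-D3(BJ)/def2-SVP in the gas phase for the acetoxymethyl member, 21.5 kcal/mol, is higher than that for the 1,3-dioxolan-2-yl member, 18.5 kcal/mol.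

Now the transition states, both on the endo path. The varied group stands on C5. The next bond to ask about is C6-C5. In the optimised structures, C6-C5 at the transition state of the acetoxymethyl member, 2.05 Å, is longer than that bond at the transition state of the 1,3-dioxolan-2-yl member, 1.99 Å. On the oxygen side, C7-O2 at the transition state of the acetoxymethyl member, 2.04 Å, is shorter than that bond at the transition state of the 1,3-dioxolan-2-yl member, 2.10 Å. By bond order is meant the Wiberg bond order in the IAO basis, at B3LYP-D3(BJ)/def2-SVP. Within the 1,3-dioxolan-2-yl member, at the transition state of the 1,3-dioxolan-2-yl member, C6-C5 is further along than C7-O2. How evenly the two bonds change is the next question: the synchronicity at the transition state of the 1,3-dioxolan-2-yl member, 0.80, is smaller than that at the transition state of the acetoxymethyl member, 0.87. The extent of change comes next: the mean share of their change in bond order that the two forming bonds have made at the transition state of the acetoxymethyl member, 43%, and that at the transition state of the 1,3-dioxolan-2-yl member, 42%, are about the same. Along the path, the transition state is central in both members. As for the end of the step, the reaction energy in electronic energy between the separate, relaxed molecules of the two sides at ωB97M-V/def2-TZVP//B3LYP-D3(BJ)/def2-SVP in the gas phase for the acetoxymethyl member, -27.6 kcal/mol, is higher than that for the 1,3-dioxolan-2-yl member, -31.7 kcal/mol.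

And the C7-O2 distance at the transition state: does it go along with the barrier?

In this pair the lower barrier in electronic energy above the separated molecules at ωB97M-V/def2-TZVP//B3LYP-D3(BJ)/def2-SVP in the gas phase goes with the longer C7-O2 distance at the transition state.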